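On seeing `COC(=O)O[C@@H]1C[C@H:9]2[C:2](=O)[O:5][C@@H:3]1[CH:8]=[CH:4]2>>O=[C:2]=[O:5].COC(=O)O[C@@H]1C[CH:9]=[CH:4][CH:8]=[CH:3]1`, the forecaster thought of one cyclic movement of electrons in which the two breaking bonds would stretch by unequal amounts.

As drawn, from left to right, this step is a retro-Diels-Alder loss of carbon dioxide from the bicyclic adduct of a 2-pyrone and an alkene.

The drawing can be read bond by bond. The reactant is a bicycle with two bridgeheads, C9 and C3, and three links join them. One link is the bridge of C2 and O5, where C2 also carries a carbonyl oxygen. The second is the double bond between C4 and C8, with C4 attached to C9 and C8 attached to C3. The third runs through a methylene on C9 and a ring carbon on C3, and that ring carbon bears the methyl carbonate group. On going to the products, C9-C2 and C3-O5 break. O5-C2 rises to a double bond, so the bridge leaves as carbon dioxide. C9-C4 and C8-C3 rise to double bonds, and C4-C8 drops to a single bond. What stays behind is a six-membered ring with a conjugated diene, and the carbonate group is still on its saturated carbon.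

The forecaster reasoned that C3-O5 was the weaker and more polar of the two breaking bonds. The forecaster argued that O5 was already attached to C2. It reasoned that C2 would gain strong stabilization as it flattened toward the straight shape of carbon dioxide. C3-O5 should therefore lead, and C9-C2 should stretch only moderately. The forecaster guessed a distance for each of the two bonds. The forecaster reasoned that the new diene and the carbon dioxide would make the step favourable, but that breaking two single bonds in concert would still have its price. The forecaster guessed a figure for that price. The forecaster pictured one bond largely broken and the other partly broken at the transition state. The forecaster also pictured the diene conjugation as only partly developed. The forecaster concluded that the transition state would be central.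

Now to the computed structures, and to how far each bond has stretched. The transition state has a single imaginary frequency of 517i cm-1. The carbon-carbon bond is the one to measure next. For C9-C2 the optimised structures give a C9-C2 distance of 1.53 Å at the reactant end of the path, and then a C9-C2 distance of 1.78 Å at the transition state. The forecast of 2.25 Å for C9-C2 was 0.47 Å too long.

The carbon-oxygen bond comes up next. The structures give a C3-O5 distance of 1.45 Å at the reactant end of the path, and then a C3-O5 distance of 2.18 Å at the transition state. On the oxygen side of the bridge, the forecast of 2.05 Å for C3-O5 was 0.13 Å too short, which counts as a hit.

Distances are one measure of the change, and the bonding is another. In what comes next, by bond order is meant the Wiberg bond order in the IAO basis, by charge the IAO charge, at B3LYP-D3(BJ)/def2-SVP. The two breaking bonds carry a bond order of 0.59 for C9-C2 at the transition state and a bond order of 0.27 for C3-O5. Around the ring, the same structure has a bond order of 1.27 for C9-C4, a bond order of 1.45 for C8-C3 and a bond order of 1.44 for C4-C8. In the departing bridge it has a bond order of 1.50 for O5-C2.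

How far have the two breaking bonds come? C9-C2 has made 37% of its change in bond order, and C3-O5 has made 70% of its change in bond order. On average the two breaking bonds stand at 54% of their change in bond order. As to the overall look of the saddle point, the blind forecast that the transition state would be central holds: the transition state is central. C3-O5 is further along than C9-C2 at the transition state, and along the path C3-O5 changes before C9-C2. The path runs in one stage.

The imaginary mode offers a second view of the same two bonds. C9-C2 makes up 65% of the stretching of the two breaking bonds in the imaginary mode, and C3-O5 makes up 35% of the stretching of the two breaking bonds in the imaginary mode.

The charges on the two bridge atoms come next. The bridge oxygen has O5 with a charge of -0.34 e at the reactant end of the path, and then O5 with a charge of -0.44 e at the transition state. The bridge carbon has C2 with a charge of 0.51 e at the reactant end of the path, and then C2 with a charge of 0.53 e at the transition state.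

That leaves the energy of the step. Unless something else is named, barriers are counted from the reactant at its lowest located minimum and given in electronic energy, in the gas phase, at M06-2X/def2-TZVP//B3LYP-D3(BJ)/def2-SVP. Between the two sides of the reaction, the calculation has a reaction energy of -4.0 kcal/mol at M06-2X/def2-TZVP//B3LYP-D3(BJ)/def2-SVP in the gas phase, in electronic energy, between the separate, relaxed molecules of the two sides.

The surroundings of the molecule are the next question. Going from the gas phase to a conductor-like polarizable continuum model of acetonitrile at B3LYP-D3(BJ)/def2-SVP, in electronic energy, lowers the barrier, counted from the reactant at its lowest located minimum, by 1.4 kcal/mol. Going from the gas phase to a conductor-like polarizable continuum model of toluene at B3LYP-D3(BJ)/def2-SVP, in electronic energy, moves the barrier, counted from the reactant at its lowest located minimum, by 0.7 kcal/mol: the two values count as about the same.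

For the height of the step across the functionals, one set of structures, the saddle point and the minima on both sides as optimised at B3LYP-D3(BJ)/def2-SVP, gives a barrier in electronic energy above the reactant at its lowest located minimum in the gas phase of 32.3 kcal/mol at B3LYP-D3(BJ)/def2-SVP, 39.3 kcal/mol at M06-2X/6-311+G(d,p), 35.9 kcal/mol at PBE0-D3(BJ)/def2-TZVP, 37.3 kcal/mol at ωB97X-D/def2-TZVP and 39.9 kcal/mol at M06-2X/def2-TZVP. The blind forecast of 33.0 kcal/mol for the barrier in electronic energy above the reactant at its lowest located minimum at M06-2X/def2-TZVP//B3LYP-D3(BJ)/def2-SVP in the gas phase was 6.9 kcal/mol too low.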